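`CO[C:8]1=[C:7](C(F)(F)F)[CH2:4][N:3]=[N:1][CH2:9]1>>CO[C:8]([C:7](C(F)(F)F)=[CH2:4])=[CH2:9].[N:3]#[N:1]`

`CO[C:8]1=[C:7](c2ccccn2)[CH2:4][N:3]=[N:1][CH2:9]1>>CO[C:8]([C:7](c1ccccn1)=[CH2:4])=[CH2:9].[N:3]#[N:1]`

The two reactions drawn here belong to one class: read from left to right, each is a retro-Diels-Alder loss of dinitrogen from a 3,6-dihydropyridazine to a diene.

Both reactions share one skeleton: each reactant is a six-membered ring with two adjacent nitrogen atoms joined by a double bond, and with a methoxy group on one carbon of its carbon-carbon double bond. The ring runs C8, C7, C4, N3, N1, C9, with the methoxy group on C8 and with C4 and C9 as methylene carbons. In the trifluoromethyl member and the 2-pyridyl member alike, two bonds break, C4-N3 and C9-N1, and no bond forms between atoms that were apart. The remaining ring bonds change their drawn order: C4-C7 rises to a double bond, C8-C9 rises to a double bond, C7-C8 drops to a single bond, and N1-N3 becomes a triple bond. The one group that is changed stands on C7: a trifluoromethyl group in the trifluoromethyl member and, in the 2-pyridyl member, a 2-pyridyl group, bonded through the pyridine carbon next to its nitrogen. C7 belongs to neither breaking bond, and it is bonded directly to C4, one end of C4-N3. The products are dinitrogen, from N1 and N3, and an open-chain diene with methylene ends at C4 and C9 and the changed group on C7.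

The geometries come from B3LYP-D3(BJ)/def2-SVP for both levels; no lower barrier is named where the two lie within 1.0 kcal/mol; for either member a barrier is the height above the reactant at its lowest located minimum; all barriers here are electronic energies in the gas phase.

The trifluoromethyl member comes to a barrier of 11.1 kcal/mol at M06-2X/def2-TZVP, the 2-pyridyl member to one of 12.6 kcal/mol: the two lie 1.5 kcal/mol apart, and the trifluoromethyl member has the lower barrier.

For the trifluoromethyl member the barrier at ωB97M-V/def2-TZVP is 12.1 kcal/mol, for the 2-pyridyl member it is 13.7 kcal/mol, a gap of 1.6 kcal/mol with the trifluoromethyl member as the lower.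

The change from M06-2X/def2-TZVP to ωB97M-V/def2-TZVP moves the trifluoromethyl member's barrier by +1.0 kcal/mol and the 2-pyridyl member's by +1.1 kcal/mol; the 2-pyridyl member's barrier less the trifluoromethyl member's makes a gap of +1.5 kcal/mol before the change and of +1.6 kcal/mol after, a move of 0.1 kcal/mol.

Across 315 counted pairs of 253 reactions in this class, barriers move by 1.1 kcal/mol in the median, gaps by 0.2 kcal/mol, each taken without its sign; in eight of ten pairs the gap moves by 0.3 kcal/mol at most; among the 146 pairs with a called gap at M06-2X/def2-TZVP the order is the same at ωB97M-V/def2-TZVP for 133, the other way round for none and too close to call for 13; this pair is among those counted.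

With a further pair of the class in view, carry the gap over from M06-2X/def2-TZVP to ωB97M-V/def2-TZVP unchanged and allow 0.3 kcal/mol, which covers eight cases of ten; a single barrier is another matter: its median move, 1.1 kcal/mol, is at least twice the gap's, 0.2 kcal/mol; what is counted is what the change of level does to a pair's gap, not the error of either level.

The gap of this pair moves by 0.1 kcal/mol, which lies within the 0.3 kcal/mol that covers eight cases of ten; and the order stands: the lower barrier is the trifluoromethyl member's at M06-2X/def2-TZVP and at ωB97M-V/def2-TZVP.

How often such an estimate holds was counted on some computed cases of the class; for further cases it may hold less often.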